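`FC(F)(F)c1ccc([N:6]=[N+:9]=[N-:2])cc1.C/[CH:8]=[CH:1]/C>>C[C@H:8]1[N:6](c2ccc(C(F)(F)F)cc2)[N:9]=[N:2][C@@H:1]1C`

`FC(F)(F)c1ccc([N:6]=[N+:9]=[N-:2])cc1.C/[CH:1]=[CH:8]/[N+](=O)[O-]>>C[C@H:1]1[N:2]=[N:9][N:6](c2ccc(C(F)(F)F)cc2)[C@@H:8]1[N+](=O)[O-]`

The two reactions shown share their class: either one, taken from left to right as drawn, is a 1,3-dipolar cycloaddition of an azide to an alkene.

Same in both members: the left-hand side holds the azide `[N-:2]=[N+:9]=[N:6]c1ccc(C(F)(F)F)cc1`, whose chain of N6, N9 and N2 is attached through N6 to a benzene ring with a trifluoromethyl group para to it. Beside it stands an alkene whose double bond joins C8 and C1, and C1 carries a methyl group in both alkenes. In the methyl member the alkene is `C/[CH:8]=[CH:1]/C`; in the nitro member it is `C/[CH:1]=[CH:8]/[N+](=O)[O-]`. The right-hand side is one molecule in each case: `C[C@H:8]1[N:6](c2ccc(C(F)(F)F)cc2)[N:9]=[N:2][C@@H:1]1C` for the methyl member and `C[C@H:1]1[N:2]=[N:9][N:6](c2ccc(C(F)(F)F)cc2)[C@@H:8]1[N+](=O)[O-]` for the nitro member. Each has a five-membered ring of N6, N9, N2, C1 and C8, with the aryl ring on N6. Two bonds form in both members: N6-C8 and N2-C1. They close the ring. No bond is lost outright: N6-N9 drops to a single bond, C8-C1 drops to a single bond, and the formal charges on N9 and N2 are gone. The changed group is the one on C8: a methyl group in the methyl member, a nitro group, bound through its nitrogen, in the nitro member. On the left-hand side it sits on C8, an alkene carbon, directly on an atom whose bonds change. On the right-hand side it sits on the same atom, now a ring carbon bonded to N6 and C1, next to both.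

A reaction energy is, for both members, the difference between the separate, relaxed molecules of the two sides, left-hand side subtracted from right-hand side; only the level changes; the reaction energies stay electronic and in the gas phase; reaction energies are ranked with their signs, the more negative being the lower, and not ranked at 1.0 kcal/mol or less apart; the same structures, those optimised at B3LYP-D3(BJ)/def2-SVP, are used at both levels.

At B3LYP-D3(BJ)/def2-SVP, -29.8 kcal/mol is computed as the reaction energy of the methyl member, -27.7 kcal/mol as that of the nitro member: the methyl member is lower in reaction energy by 2.1 kcal/mol.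

The reaction energies at ωB97M-V/def2-TZVP are -32.9 kcal/mol (the methyl member) and -31.2 kcal/mol (the nitro member); the difference comes to 1.7 kcal/mol, and the lower value belongs to the methyl member.

Run the nitro member's reaction forwards and the methyl member's backwards, on paper: the energy of that exchange is the nitro member's reaction energy less the methyl member's.

The methyl member's reaction energy shifts by -3.1 kcal/mol between B3LYP-D3(BJ)/def2-SVP and ωB97M-V/def2-TZVP; the nitro member's shifts by -3.5 kcal/mol; the difference reads +2.1 kcal/mol at B3LYP-D3(BJ)/def2-SVP and +1.7 kcal/mol at ωB97M-V/def2-TZVP and so changes by 0.4 kcal/mol.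

In this class, where 490 pairs of 505 reactions are counted, by size, reaction energies shift by 2.9 kcal/mol in the median and differences change by 0.4 kcal/mol; eight in ten differences change by no more than 0.9 kcal/mol; a lower member is named at B3LYP-D3(BJ)/def2-SVP in 350 pairs; at ωB97M-V/def2-TZVP that member stays lower in 297, gives way in 3, and the call is too close in 50; this pair is part of that count.

Looking ahead to the next pair of this class, take the difference as it stands at B3LYP-D3(BJ)/def2-SVP and use that value at ωB97M-V/def2-TZVP: eight pairs out of ten stay within 0.9 kcal/mol; the lower member stays the lower in 297 of 350 pairs that can be ranked; for a single reaction energy the median shift is 2.9 kcal/mol, two times the difference's 0.4 kcal/mol or more; the 0.9 kcal/mol reflects how the differences scatter, not how accurate either level is.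

This pair: a change of 0.4 kcal/mol in the difference, within the 0.9 kcal/mol that covers eight pairs in ten; and the methyl member keeps the lower reaction energy from B3LYP-D3(BJ)/def2-SVP to ωB97M-V/def2-TZVP.

How often such an estimate holds was counted on some computed cases of the class; for further cases it may hold less often.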